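`N#CC[C:9](=[O:2])[CH:8]=[C:1]=[O:7].C[C:5](C(F)(F)F)=[O:10]>>C[C@:5]1(C(F)(F)F)[O:2][C:9](CC#N)=[CH:8][C:1](=[O:7])[O:10]1`

`Fc1c(F)c(F)c([C:9]([CH:8]=[C:1]=[O:7])=[O:2])c(F)c1F.C[C:5](C(F)(F)F)=[O:10]>>C[C@:5]1(C(F)(F)F)[O:2][C:9](c2c(F)c(F)c(F)c(F)c2F)=[CH:8][C:1](=[O:7])[O:10]1`

The pair shown is made of two reactions of a single class: from left to right as drawn, a [4+2] cycloaddition of an alpha-oxoketene with a carbonyl compound to a 1,3-dioxin-4-one each time.

Both reactions start from the same ketone, which carries a methyl and a trifluoromethyl group on its carbonyl carbon C5, and both use the same reacting framework in the alpha-oxoketene: the ketene unit O7, C1 and C8, joined through C8 to the carbonyl carbon C9, which bears O2. The right-hand side of each reaction is a single molecule containing a six-membered ring of two oxygens and four carbons. The ring runs from O2 through C5, O10, C1, C8 and C9 and closes back on O2. Two bonds form, O2-C5 and C1-O10, and the drawing has no bond that breaks outright. What is gone is three double bonds: O2-C9 drops to a single bond, C8-C1 drops to a single bond, and C5-O10 drops to a single bond. C9-C8 rises to a double bond. The one group that is changed stands on C9: a cyanomethyl group in the cyanomethyl member and a pentafluorophenyl group in the pentafluorophenyl member. On the left-hand side C9 is the carbonyl carbon of the alpha-oxoketene; on the right-hand side it is the ring carbon between O2 and C8. The group therefore sits on an atom whose bonds change on both sides. C9 carries neither new bond, and its neighbour O2 is one end of O2-C5.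

Lower means further towards the negative; at 1.0 kcal/mol or less apart, two reaction energies are too close to call; both reaction energies are defined alike: the difference between the separate, relaxed molecules of the two sides, with the left-hand side subtracted; at neither level is a structure relaxed again: reactants and products stand as optimised at B3LYP-D3(BJ)/def2-SVP; the four reaction energies are electronic energies, computed for the gas phase.

The reaction energies at B3LYP-D3(BJ)/def2-SVP are -30.3 kcal/mol (the cyanomethyl member) and -33.0 kcal/mol (the pentafluorophenyl member): a difference of 2.7 kcal/mol, and the pentafluorophenyl member lies lower.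

At ωB97M-V/def2-TZVP the cyanomethyl member shows a reaction energy of -28.2 kcal/mol, the pentafluorophenyl member one of -30.2 kcal/mol; the difference comes to 2.0 kcal/mol, and the lower value belongs to the pentafluorophenyl member.

Subtracting the cyanomethyl member's reaction energy from the pentafluorophenyl member's gives the energy of a formal exchange: the pentafluorophenyl member's reaction forwards, the cyanomethyl member's backwards.

Putting ωB97M-V/def2-TZVP in place of B3LYP-D3(BJ)/def2-SVP shifts the cyanomethyl member's reaction energy by +2.1 kcal/mol and the pentafluorophenyl member's by +2.8 kcal/mol: the difference goes from -2.7 kcal/mol to -2.0 kcal/mol, a change of 0.7 kcal/mol.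

Within the class (824 counted pairs from 468 reactions), this change of level shifts a reaction energy by 1.3 kcal/mol and the difference within a pair by 0.6 kcal/mol, median sizes; in eight pairs out of ten the difference changes by at most 1.4 kcal/mol; a lower member is named at B3LYP-D3(BJ)/def2-SVP in 551 pairs; at ωB97M-V/def2-TZVP that member stays lower in 472, gives way in 1, and the call is too close in 78; this pair is part of that count.

Looking ahead to the next pair of this class, the difference at B3LYP-D3(BJ)/def2-SVP serves as the estimate at ωB97M-V/def2-TZVP, to within 1.4 kcal/mol eight times out of ten; the lower member stays the lower in 472 of 551 pairs that can be ranked; the 0.6 kcal/mol of a difference compares with 1.3 kcal/mol for a reaction energy on its own: at least double; the 1.4 kcal/mol reflects how the differences scatter, not how accurate either level is.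

In this pair the difference changes by 0.7 kcal/mol, within the rule's 1.4 kcal/mol; the pentafluorophenyl member stays the lower member, at B3LYP-D3(BJ)/def2-SVP and at ωB97M-V/def2-TZVP.

How often such an estimate holds was counted on some computed cases of the class; for further cases it may hold less often.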